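Bonds to make and break, by label, in `CC(C)(C)[S@:1](=[O:9])[S:2][CH2:8]c1cc(F)cc(F)c1>>CC(C)(C)[S:1][OH:9].Fc1cc(F)cc([CH:8]=[S:2])c1`: H8-O9 forms, while H8-C8 and S2-S1 break. The step drawn here, read from left to right, is a syn elimination of a thiosulfinate over five centres, giving a thiocarbonyl compound and a sulfenic acid. Start with the reactant, `CC(C)(C)[S@:1](=[O:9])[S:2][CH2:8]c1cc(F)cc(F)c1`. S1 is a stereocentre as drawn and carries three groups: a tert-butyl group, the doubly bonded O9, and S2. O9 is terminal, bonded to S1 alone. S2 has two neighbours, S1 and C8. C8 is a methylene carbon: it bears H8, a second hydrogen, and a phenyl ring with fluorine at both meta positions. Note to self: keep the chain in mind, O9 on S1, S1 on S2, S2 on C8, H8 on C8. H8 has to get from C8 to O9, and at the saddle point these reacting atoms form a ring of five atoms. Cutting S2-S1 leaves two separate molecules. One is the sulfenic acid `CC(C)(C)[S:1][OH:9]`: S1-O9 drops to a single bond, O9 now bears the former H8, and S1 now holds the tert-butyl group and O9. The other is the thiocarbonyl compound `Fc1cc(F)cc([CH:8]=[S:2])c1`: C8-S2 rises to a double bond, C8 now bears one hydrogen and the fluorinated phenyl ring, and S2 ends up terminal, bonded to C8 alone. Counted from the reactant at its lowest located minimum: electronic energies, gas phase, geometries from B3LYP-D3(BJ)/def2-SVP throughout. 13.9 kcal/mol at B3LYP/def2-SVP, 14.5 kcal/mol at B3LYP-D3(BJ)/def2-SVP: this step's barrier moves by +0.6 kcal/mol between the two. Computed alike, 96 steps of its class show a median move of +0.7 kcal/mol; eight of ten are found in the span from +0.1 kcal/mol to +1.9 kcal/mol: this step lies inside that span. A median move of +0.7 kcal/mol is less than the scatter around it: the allowance counts for more than the median; take what B3LYP/def2-SVP gives for the barrier of a next step computed alike, add the class's median, and the result estimates the B3LYP-D3(BJ)/def2-SVP barrier within an allowance of 1.2 kcal/mol: in the class itself that held for eight of ten or more of the steps. With nothing added this step's barrier at B3LYP/def2-SVP lies 0.6 kcal/mol from the one at B3LYP-D3(BJ)/def2-SVP; the class's median brings it to 14.6 kcal/mol, which is 0.1 kcal/mol off: within the allowance. This step is itself among the 96 steps counted. Oxidised sulfur needs a larger basis than def2-SVP. B3LYP-D3(BJ)/def2-SVP puts this step's barrier too low: on the same geometries ωB97M-V/def2-TZVP gives 23.9 kcal/mol.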